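Student: How high is the barrier for `CC(C)[C@H:1]1[CH2:5][CH:4]=[N:9]1>>CC(C)/[CH:1]=[N:9]/[CH:4]=[CH2:5]`, and how far does that number differ from one level of theory to the next?

Tutor: Begin with the bonds. C5-C1 breaks, and it is the one bond that breaks; no pair of unbonded atoms gets joined. The other three are changes of order: C5-C4 rises to a double bond, N9-C1 rises to a double bond, and C4-N9 drops to a single bond. Now look at the left side as drawn. The ring has four atoms, C1, C5, C4 and N9, with the isopropyl group on C1 and a methylene at C5. On the right side the ring is gone. N9 is doubly bonded to C1 and singly bonded to C4, and C4 carries the double bond to C5.

The step drawn here, read from left to right, is a four-electron ring opening of a 1-azetine.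

That leaves some open questions. How high does the saddle point lie above the reactant? What energy separates the two sides? And how far do those numbers shift when the level changes?

The saddle point and the minima on both sides were optimised at B3LYP-D3(BJ)/def2-SVP, and each further level is a single point on those same geometries. Unless something else is named, an energy here is an electronic energy at B3LYP-D3(BJ)/def2-SVP in the gas phase, and a barrier is counted from the reactant at its lowest located minimum. The calculation gives a 31.7 kcal/mol barrier in electronic energy above the reactant at its lowest located minimum at B3LYP-D3(BJ)/def2-SVP in the gas phase. For the two sides it finds a reaction energy of -10.2 kcal/mol in electronic energy between the separate, relaxed molecules of the two sides at B3LYP-D3(BJ)/def2-SVP in the gas phase.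

What does a single point at M06-2X/6-311+G(d,p) make of this saddle point? It yields a 34.2 kcal/mol barrier in electronic energy above the reactant at its lowest located minimum at M06-2X/6-311+G(d,p)//B3LYP-D3(BJ)/def2-SVP in the gas phase. The two sides of the step come out with a reaction energy of -6.3 kcal/mol in electronic energy between the separate, relaxed molecules of the two sides at M06-2X/6-311+G(d,p)//B3LYP-D3(BJ)/def2-SVP in the gas phase. In electronic energy in the gas phase, the change from B3LYP-D3(BJ)/def2-SVP to M06-2X/6-311+G(d,p)//B3LYP-D3(BJ)/def2-SVP raises the barrier, counted from the reactant at its lowest located minimum, by 2.5 kcal/mol.

The same questions go to the remaining single point. This one returns a 35.4 kcal/mol barrier in electronic energy above the reactant at its lowest located minimum at ωB97X-D/6-311+G(d,p)//B3LYP-D3(BJ)/def2-SVP in the gas phase. For the two sides there is a reaction energy of -4.6 kcal/mol in electronic energy between the separate, relaxed molecules of the two sides at ωB97X-D/6-311+G(d,p)//B3LYP-D3(BJ)/def2-SVP in the gas phase. In electronic energy in the gas phase, the change from B3LYP-D3(BJ)/def2-SVP to ωB97X-D/6-311+G(d,p)//B3LYP-D3(BJ)/def2-SVP raises the barrier, counted from the reactant at its lowest located minimum, by 3.6 kcal/mol.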